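How high is the barrier of `C(/[CH:6]=[C:5](/c1cc(c2ccccc2n1)C(=O)Nc1nnc(s1)-c1ccncc1)[O:1][CH2:7][CH:3]=[CH2:4])=O>>c1(sc(NC(=O)c2c3c(cccc3)nc([C:5](=[O:1])[C@@H:6]([CH2:4][CH:3]=[CH2:7])C=O)c2)nn1)-c1ccncc1`, and how long are the two bonds that change at the transition state?

The forecaster thought at once of a single concerted shift in which C7-O1 breaks as C4-C6 forms. What happens here is a Claisen shift of an allyl enol ether. In the reactant, O1 joins C5 to C7, C6 carries the formyl group, and C5 carries a quinoline ring that bears an amide. Between reactant and product, C5-C6 drops to a single bond and O1-C5 becomes a double bond. C3-C7 rises to a double bond, and C4-C3 turns into a single bond.

The forecaster reasoned from the barrier of the unsubstituted parent system. It reasoned that the quinoline ring on C5 should stabilise a polarised transition state. It pictured partial positive charge on the allyl fragment and negative charge on the oxygen-bearing fragment. The forecaster argued that this ring would speed the step. The forecaster reasoned that the formyl group on C6 would give up part of the stabilisation it enjoys in the reactant. It reasoned that the same group would also stabilise the developing enolate-like charge. The forecaster judged that these two effects would largely offset each other. It concluded that the net effect would be a barrier somewhat below that of the parent. The forecaster expected the polarised character to make the transition state somewhat more dissociative than the parent's. It expected the breaking C7-O1 to be clearly stretched, and it expected the forming C4-C6 to remain long.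

Now let us turn to the calculation. Energies are gas-phase electronic energy, measured from the minimum at the start of the path. The source of both geometries and energies is a neural network potential, OrbMol v2. For this step the computation shows a 23.4 kcal/mol barrier. The blind guess of 25.0 kcal/mol for the barrier lay 1.6 kcal/mol too high. The step as a whole comes with a reaction energy of -19.8 kcal/mol, between the two end minima. One starting conformer stands behind the barrier.

Next, let us look at the bonds themselves. GFN2-xTB yielded the bond orders, of Wiberg's kind. For the two bonds that break and form, the saddle point has C7-O1 with a bond order of 0.42 at the transition state and C4-C6 with a bond order of 0.30. Around the oxygen-bearing fragment, the same structure has C5-C6 with a bond order of 1.38 and O1-C5 with a bond order of 1.39. Around the allyl fragment, it has C3-C7 with a bond order of 1.40 and C4-C3 with a bond order of 1.53.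

That leaves the lengths you asked about. For the breaking bond, the computation yields C7-O1 measuring 1.44 Å in the path's first minimum, and then C7-O1 at 1.93 Å at the saddle. The guess of 2.00 Å for C7-O1 came out 0.07 Å too long. For the forming bond, the optimised structures show a C4-C6 distance of 1.54 Å at the product end and C4-C6 at 2.24 Å in the transition structure. The forecast of 2.35 Å for C4-C6 proved 0.11 Å too long. The potential approximates ωB97M-V with def2-TZVPD. One shift fitted to DFT on steps of this kind lowered the energy of the saddle point by three tenths of a kcal/mol.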